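The bonds that have to be made and broken can be read from the labelled reaction: `C[N:3]=[C:4]=Nc1cccc(Cl)c1.[O:9]=[CH:7][OH:6]>>C[NH:3]/[C:4](=N/c1cccc(Cl)c1)[O:9][CH:7]=[O:6]`. The step drawn here, read from left to right, is an addition of a carboxylic acid to a carbodiimide over a ring of six, giving the O-acylisourea. N3-H6 and C4-O9 are the two new bonds on the product side, and O6-H6 is the bond that is gone. Two molecules stand on the left. The first, `C[N:3]=[C:4]=Nc1cccc(Cl)c1`, is a carbodiimide: its central carbon C4 has a double bond to N3, which carries a methyl group, and a double bond to a second nitrogen, which carries a phenyl ring with chlorine in the meta position. The second, `[O:9]=[CH:7][OH:6]`, is formic acid, with O9 as its carbonyl oxygen and O6 as its hydroxyl oxygen, which carries H6. The oxygen that bonds to C4 is thus O9, and the oxygen that gives up H6 is O6, a different atom of the same acid. One molecule stands on the right, `C[NH:3]/[C:4](=N/c1cccc(Cl)c1)[O:9][CH:7]=[O:6]`, and every atom of both reactants is in it. N3-C4 drops to a single bond. O9-C7 also drops to a single bond, and C7-O6 rises to a double bond. O9 is now the link between C4 and C7, and O6 is the carbonyl oxygen of a formyl group. Each reaction energy is the difference between the separate, relaxed molecules of the two sides: what the product side has, less what the reactant side has; the class is one in which two molecules become one; geometries, harmonic frequencies and energies are all computed at B3LYP-D3(BJ)/def2-SVP in the gas phase; 298.15 K, every species an ideal gas at 1 atm; the entropy term means minus the temperature times the entropy of the product side less that of the reactant side, so lost entropy shows as a plus. This step has an electronic reaction energy of -20.6 kcal/mol; in free energy it stands at -5.3 kcal/mol: a correction of +15.3 kcal/mol. By itself the entropy term is +13.2 kcal/mol: of two molecules' translation and rotation only one molecule's is left in the product; the remaining +2.1 kcal/mol of the correction comes from zero-point energy and thermal enthalpy. Whatever the class, over 30,148 computed steps in which two molecules become one, the largest with 28 non-hydrogen atoms, the correction has a median of +18.1 kcal/mol, and four in five lie between +16.0 kcal/mol and +19.8 kcal/mol; without a class to go by, the rule by the count of molecules gives the estimate: the electronic reaction energy plus 18.1 kcal/mol, with a margin of 2.1 kcal/mol. That margin comes from the classes counted, most of them cycloadditions, and does not hold for every class: many steps that join two molecules add only about 15 kcal/mol. Taken by itself, this class has 71 counted steps with a median correction of +15.3 kcal/mol, and +14.6 kcal/mol to +16.4 kcal/mol holds four in five; the step told here stands inside that range. To estimate the reaction energy in free energy of a further step of this class, add 15.3 kcal/mol to its electronic reaction energy and allow a margin of 1.1 kcal/mol, that range's farthest reach from its median, which covers at least four in five of the counted steps; a margin here is on the correction alone, not on the reaction energy's own accuracy. The rule by the count of molecules, worked on this step, gives -2.5 kcal/mol where the calculation has -5.3 kcal/mol: 2.8 kcal/mol apart, outside that rule's margin of 2.1 kcal/mol. With the class's median, -20.6 kcal/mol plus 15.3 kcal/mol, the estimate for this step, -5.3 kcal/mol, meets the computed value to the tenth; here the class's rule comes nearer.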